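Four bonds have to change in `O=[C:8]1[CH:2]=[C:6](c2ccco2)[C@@H:7]1Cl>>O=[C:8]=[CH:2]/[C:6](c1ccco1)=[CH:7]\Cl`: C8-C7, C8-C2, C6-C7 and C2-C6. As drawn, from left to right, this step is an electrocyclic ring opening of a cyclobutenone to a vinylketene. The reactant is a four-membered carbocycle built from C8, C2, C6 and C7. C8 is the carbonyl carbon, with an exocyclic double bond to oxygen and single bonds to C2 and C7. C2 bears one hydrogen and is joined to C6 by the double bond of the ring. C6 carries the furyl group, attached through the furan carbon next to the furan oxygen. C7 is the drawn stereocentre: it bears one hydrogen and the chlorine, and its single bonds to C6 and C8 close the ring. Of the four bonds, C8-C7 is the one that breaks, and no new bond forms between atoms that are unbonded in the reactant. The other three remain connections and change in order: C8-C2 rises to a double bond, C6-C7 rises to a double bond, and C2-C6 drops to a single bond. The product `O=[C:8]=[CH:2]/[C:6](=[CH:7]\Cl)c1ccco1` has no ring among these four atoms; they now form an open chain running from C8 through C2 and C6 to C7. New in it is the ketene unit, in which C8 bears two double bonds, one to oxygen and one to C2, which keeps its hydrogen. Also new is the double bond C6-C7: C7 still bears its hydrogen and the chlorine but is no longer a stereocentre, and as drawn the chlorine stands cis to C2 across that double bond. The furan ring and its link to C6 are drawn alike on both sides. Counted from the minimum at the reactant end of the path; in this class one molecule passes through the saddle point; all at B3LYP-D3(BJ)/def2-SVP in the gas phase, the geometries and harmonic frequencies too. The energy that vibrations keep at absolute zero, the zero-point energy, differs between starting point and saddle point: that difference is added. A correction of -1.7 kcal/mol leads from 31.4 kcal/mol in electronic energy to 29.7 kcal/mol with zero-point energy. Four in five of 96 counted reactions of the class show a correction from -1.8 kcal/mol to -1.4 kcal/mol, median -1.6 kcal/mol. What to try on a further reaction of the class: take off 1.6 kcal/mol, allow a margin of 0.2 kcal/mol; at least four cases in five stayed inside that. Here: 29.8 kcal/mol with the median correction, 29.7 kcal/mol by the calculation: 0.1 kcal/mol apart, inside the margin.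

How often such an estimate holds was counted on some computed cases of the class; for further cases it may hold less often.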